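Look at what hangs on the reacting atoms. In `C[C:10](=[O:2])[C:3](C(F)F)=[C:4]=[O:5]` the ketene carbon C4 is bonded to C3 and carries O5; C3 bears a difluoromethyl group and the acetyl carbon C10, and C10 carries O2 and a methyl group. In `C[C:7]#[C:6]C` each alkyne carbon, C6 and C7, carries one methyl group. The step as drawn is `C[C:10](=[O:2])[C:3](C(F)F)=[C:4]=[O:5].C[C:7]#[C:6]C>>C[c:10]1[o:2][c:7](C)[c:6](C)[c:4](=[O:5])[c:3]1C(F)F`. As drawn, from left to right, this step is a [4+2] cycloaddition of an alpha-oxoketene with an alkyne to a 4H-pyran-4-one. Two bonds form: O2-C7 and C4-C6. In the drawing of `C[c:7]1[o:2][c:10](C)[c:3](C(F)F)[c:4](=[O:5])[c:6]1C`, O2 sits in the new ring between C10 and C7, and C4 keeps O5 as its carbonyl oxygen.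

The forecaster reasoned that C4 would be strongly electrophilic, a ketene centre eager to accept electron density from the alkyne. O2 was expected to be a poor match, a carbonyl oxygen of modest nucleophilicity that would have to reach a carbon still tied up in the triple bond. The forecaster concluded that C4-C6 would develop well ahead of O2-C7. C7 should swing down to O2 only once charge had shifted from the alkyne to the acyl fragment. The forecaster judged that such a lopsided path would run in two stages, one building the carbon-carbon bond through the single transition state and one closing the ring at oxygen. The forecaster thought that the methyl groups on the alkyne would help the attack, and it thought that the difluoromethyl and acetyl groups would lower the ketene's acceptor orbital. The forecaster assumed that an alkyne would be a poorer partner than an alkene, and it reasoned that the ketene would have to bend. The transition state was expected to be central, and a figure for the barrier was guessed along with it.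

For the energies that come, barriers are counted from the complex of the two partners; unless something else is named they are given in electronic energy, in the gas phase, at B3LYP-D3(BJ)/def2-SVP. Bond orders are Wiberg bond orders in the IAO basis.

Follow the path through the pairs C4-C6 and O2-C7. 2% into the stretch of the path in which the bonds change, the electronic energy at B3LYP-D3(BJ)/def2-SVP in the gas phase stands at 12.4 kcal/mol above the complex of the two partners; O2-C7 is 2.64 Å long (bond order 0.01), C4-C6 is 2.46 Å long (0.10).

Where does the transition state lie on the way? The transition state comes at 35% of the stretch of the path in which the bonds change. The calculation gives that saddle point a 22.9 kcal/mol barrier in electronic energy above the complex of the two partners at ωB97M-V/def2-TZVP//B3LYP-D3(BJ)/def2-SVP in the gas phase. The path itself has an 18.4 kcal/mol barrier in electronic energy above the complex of the two partners at B3LYP-D3(BJ)/def2-SVP in the gas phase. The blind forecast of 19.0 kcal/mol for the barrier in electronic energy above the complex of the two partners at B3LYP-D3(BJ)/def2-SVP in the gas phase came out 0.6 kcal/mol too high, which counts as a hit. As to the place of that saddle point among the bond changes, the blind forecast that the transition state would be central does not hold: judged by how far the bond changes have come at the transition state, 27% on average (under 40% early, over 60% late), the transition state is early; the per cent of the stretch says where it lies on the way, which is another measure.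

Do the two new bonds change together or one after the other? The blind forecast that C4-C6 would change before O2-C7 along the path holds: along the path C4-C6 changes before O2-C7. C4-C6 reaches half of its change at 38% of the stretch of the path in which the bonds change, and O2-C7 reaches half of its change at 71% of that stretch. The blind forecast that the path would run in two stages does not hold: the path has a single stage.

The bond to watch next is O2-C7. 74% into the stretch of the path in which the bonds change, the electronic energy at B3LYP-D3(BJ)/def2-SVP in the gas phase stands at 5.9 kcal/mol above the complex of the two partners; O2-C7 is 1.89 Å long (bond order 0.58), C4-C6 is 1.55 Å long (0.89).

The point at 74% of that stretch is not the path's end: its energy stands 63.4 kcal/mol above the minimum at the product end of the path. The calculation finds a reaction energy of -57.5 kcal/mol in electronic energy between the minima at the two ends of the path at B3LYP-D3(BJ)/def2-SVP in the gas phase.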